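What could be known before any calculation? The forecaster had the two drawn structures, `C[CH2:1][O:5][N:8](C)C(N)O` and `C[CH2:1][N+:8](C)([O-:5])C(N)O`, the list of bonds that change, and the method and medium. It had no energy, no length and no bond order. The structures themselves say this: the methylene carbon C1 of the ethyl group is bonded to O5, and O5 is bonded to N8, which also carries a methyl group and a carbon bearing an amino and a hydroxyl group. In the product C1 is attached to N8, nitrogen carries a formal positive charge and oxygen a formal negative one. C1-N8 forms and C1-O5 breaks, while the link between N8 and O5 is drawn on both sides.

How did the reasoning go from there? The forecaster pictured C1 bridging the nitrogen-oxygen link in a triangle, with both of its partial bonds stretched. It reasoned that a neutral molecule was being turned into a charge-separated one with nothing around it to steady the charges, so that the step should cost energy. The forecaster inferred that the transition state would therefore look like the product. On the geometry it expected the new bond to nitrogen to be approaching a real bond, and it expected the bond to oxygen to be the more stretched of the two. The forecaster argued that a shift of an alkyl group with four electrons over three centres should be electronically disfavoured, and that the cost of the step would come on top, so that the barrier should be very high.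

What has to be known next is where C1 actually stands at the saddle point. For the bond to nitrogen, the optimised structure has C1-N8 at 1.86 Å at the transition state, against C1-N8 at 1.51 Å at the product end of the path. The blind forecast of 1.95 Å for C1-N8 at the transition state is 0.09 Å longer than the calculated value and counts as a hit. And the distance to oxygen? Here the starting value is C1-O5 at 1.42 Å at the reactant end of the path, and the saddle point shows C1-O5 at 1.89 Å at the transition state. On that second distance, the forecast of 2.10 Å for C1-O5 is 0.21 Å longer than the calculated value.

Lengths alone do not say how much bonding is left, and that calls for a definition: by bond order is meant the Wiberg bond order in the IAO basis, by charge the IAO charge, at B3LYP-D3(BJ)/def2-SVP. The calculation finds a bond order of 0.44 for C1-N8 at the transition state and a bond order of 0.41 for C1-O5. Counted as progress, C1-N8 stands at 48% of its change in bond order, and C1-O5 stands at 61% of its change in bond order. The two forming and breaking bonds have made 55% of their change in bond order on average. As to the character of the saddle point, the blind forecast that the transition state would be late does not hold: this is a central transition state.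

Where does the charge go meanwhile? Oxygen carries -0.34 e on O5 at the reactant end of the path and -0.59 e on O5 at the transition state. Nitrogen has -0.12 e on N8 at the reactant end of the path and 0.01 e on N8 at the transition state.

Does anything lie between the two minima? The path runs in one stage.

The remaining question is how high the crossing lies, and an energy needs its convention: energies are given in electronic energy at ωB97M-V/def2-TZVP//B3LYP-D3(BJ)/def2-SVP in the gas phase, unless something else is named, and a barrier is counted from the minimum at the reactant end of the path. The two minima are separated by a reaction energy in electronic energy between the minima at the two ends of the path at ωB97M-V/def2-TZVP//B3LYP-D3(BJ)/def2-SVP in the gas phase that comes to 12.4 kcal/mol. The climb to the saddle point comes out as a 73.3 kcal/mol barrier in electronic energy above the minimum at the reactant end of the path at ωB97M-V/def2-TZVP//B3LYP-D3(BJ)/def2-SVP in the gas phase. The blind forecast of 58.0 kcal/mol for the barrier in electronic energy above the minimum at the reactant end of the path at ωB97M-V/def2-TZVP//B3LYP-D3(BJ)/def2-SVP in the gas phase lies 15.3 kcal/mol under the calculated value.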